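Let us put the step on the board and take our time with it: `CC(C)O[CH2:3][CH2:9][O:8][CH:4]=[O:1]>>CC(C)O[CH:3]=[CH2:9].[O:8]=[CH:4][OH:1]`.

The forecaster pictured a ring of six atoms running through C3, H3, O1, C4, O8 and C9. It reasoned that the leaving oxygen would be the harder part of the step. The forecaster argued that C9 would take on some positive character as O8 departed. It judged that the unsubstituted methylene C9 would get scant help with that charge. It expected the isopropoxy group on C3 to do little for the transition state and even to withdraw inductively from the cationic centre. The forecaster concluded that the barrier would get no activation from the substituents, only slight relief from the small formate hydrogen and the product conjugation. It expected C9-O8 to be well elongated at the transition state and H3-C3 to be only partly broken. The forecaster reasoned that a hydrogen partway across and a carbon-oxygen bond partway stretched would make the transition state central.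

Before the calculation, we read the drawing once more, atom by atom. C3 carries the isopropoxy oxygen and H3. C9 is a methylene joined to C3 and to O8. O8 sits on the formyl carbon C4, and C4 bears O1 as its carbonyl oxygen. On the right of the arrow, C3 and C9 share a double bond, O8-C4 has become a double bond, C4-O1 has become a single bond, and the former H3 sits on O1.

The step drawn here, read from left to right, is an ester pyrolysis (syn elimination of an acid from a carboxylic or carbonic ester).

Along the path the bonds change in one stage.

Let us walk round the ring and begin with H3-C3. The calculation takes this bond from an H3-C3 distance of 1.10 Å at the reactant end of the path to an H3-C3 distance of 1.31 Å at the transition state. The forecast of 1.35 Å for H3-C3 was 0.04 Å too long, which counts as a hit.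

Now we move to the carbon-oxygen bond at C9, where the optimised structures have a C9-O8 distance of 1.44 Å at the reactant end of the path and a C9-O8 distance of 2.05 Å at the transition state. The forecast of 2.00 Å for C9-O8 was 0.05 Å too short, which counts as a hit.

Across the ring, on the receiving oxygen, we write down an H3-O1 distance of 1.34 Å and an H3-O1 distance of 0.99 Å at the product end of the path. The geometry also gives us an angle H3-C3-C9-O8 of 20° at the transition state.

What is the saddle point doing as it moves? We mark it on the board with a single imaginary frequency of 1320i cm-1. H3-O1 makes up 50% of the stretching of the three forming and breaking bonds in the imaginary mode, H3-C3 makes up 48% of the stretching of the three forming and breaking bonds in the imaginary mode and C9-O8 makes up 1% of the stretching of the three forming and breaking bonds in the imaginary mode.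

Next we want the electrons, and we need our scale for them: bond orders are Wiberg bond orders in the IAO basis and charges are IAO charges, at B3LYP-D3(BJ)/def2-SVP. Two atoms of the ring are worth a look. H3 goes from a charge of 0.12 e on H3 at the reactant end of the path to a charge of 0.26 e on H3 at the transition state. O8 goes from a charge of -0.33 e on O8 at the reactant end of the path to a charge of -0.45 e on O8 at the transition state.

Let us now write the bond orders beside the ring. For the three bonds drawn as forming or breaking, the calculation has a bond order of 0.33 for H3-O1, a bond order of 0.48 for H3-C3 and a bond order of 0.34 for C9-O8. The remaining bonds of the ring stand at a bond order of 1.34 for C3-C9, a bond order of 1.51 for O8-C4 and a bond order of 1.42 for C4-O1.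

How far has each bond come? H3-O1 has made 43% of its change in bond order, H3-C3 has made 50% of its change in bond order and C9-O8 has made 63% of its change in bond order. On average the three forming and breaking bonds stand at 52% of their change in bond order. The blind forecast that the transition state would be central holds: the transition state is central.

That leaves the cost of the step, and we fix our convention on the board: energies are given in electronic energy at ωB97M-V/def2-TZVP//B3LYP-D3(BJ)/def2-SVP in the gas phase, unless something else is named, and a barrier is counted from the minimum at the reactant end of the path. Between the two ends, the calculation gives a reaction energy of 7.2 kcal/mol in electronic energy between the minima at the two ends of the path at ωB97M-V/def2-TZVP//B3LYP-D3(BJ)/def2-SVP in the gas phase.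

We try two media for the barrier. Going from the gas phase to the SMD (solvation model based on density) continuum model of acetonitrile at B3LYP-D3(BJ)/def2-SVP, in electronic energy, moves the barrier, counted from the reactant at its lowest located minimum, by 0.2 kcal/mol, which counts as about the same. Going from the gas phase to the SMD (solvation model based on density) continuum model of toluene at B3LYP-D3(BJ)/def2-SVP, in electronic energy, moves the barrier, counted from the reactant at its lowest located minimum, by 0.2 kcal/mol, which counts as about the same.

Finally we line up the methods. On the geometries optimised at B3LYP-D3(BJ)/def2-SVP, the saddle point's and those of the minima on both sides, the barrier in electronic energy above the minimum at the reactant end of the path in the gas phase comes to 49.4 kcal/mol at B3LYP-D3(BJ)/def2-SVP, 52.1 kcal/mol at B3LYP-D3(BJ)/6-31G(d), 57.5 kcal/mol at M06-2X/6-311+G(d,p), 54.4 kcal/mol at ωB97X-D/def2-TZVP and 54.6 kcal/mol at ωB97M-V/def2-TZVP. The blind forecast of 44.0 kcal/mol for the barrier in electronic energy above the minimum at the reactant end of the path at ωB97M-V/def2-TZVP//B3LYP-D3(BJ)/def2-SVP in the gas phase was 10.6 kcal/mol too low.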